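Which bonds change in this step, and how high is the barrier?

Let us begin at the reactant end of the path, with the step as drawn: `C[N:4]1[C:7](=[O:5])[C:8](=[O:6])[CH:2]=[C:1]1c1cccnc1>>C/[N:4]=[C:1](\c1cccnc1)[CH:2]=[C:8]=[O:6].[C-:7]#[O+:5]`.

The step drawn here, read from left to right, is a loss of carbon monoxide from a pyrrole-2,3-dione to an imidoylketene.

Take the left side atom by atom. Walk round the five-membered ring and you pass N4, C7, C8, C2 and C1, and then you are back at N4. N4 carries a methyl group. C7 and C8 are neighbouring carbonyl carbons, with O5 on C7 and O6 on C8. C2 bears one hydrogen and is joined to C1 by a double bond, and C1 carries the pyridine ring.

Now the right side, where two molecules stand. One is `[C-:7]#[O+:5]`, made of C7 and O5. The other is `C/[N:4]=[C:1](/[CH:2]=[C:8]=[O:6])c1cccnc1`, an open chain that holds N4, C1, C2, C8 and O6, with the methyl group and the pyridine ring still in place.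

Two bonds break, N4-C7 and C7-C8, and these are the two that tie C7 to the ring. In the drawing, N4-C1 rises to a double bond, C8-C2 rises to a double bond, C7-O5 rises to a triple bond, and C2-C1 drops to a single bond. That much the structures tell us by themselves. For the heights and the distances along the way we need the calculation.

Two conventions hold for the numbers ahead. Unless something else is named, an energy here is an electronic energy at B3LYP-D3(BJ)/def2-SVP in the gas phase, and a barrier is counted from the minimum at the reactant end of the path. Likewise, the charges are IAO charges and the bond orders are of Wiberg's kind, in the IAO basis.

The path runs in one stage. Now keep your eye on N4-C7 and C7-C8, the two bonds that hold C7.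

At 50% of the stretch of the path in which the bonds change the electronic energy at B3LYP-D3(BJ)/def2-SVP in the gas phase is 44.7 kcal/mol above the minimum at the reactant end of the path, with N4-C7 at 2.01 Å (bond order 0.39), C7-C8 at 2.20 Å (0.31).

Where does the transition state lie? The transition state comes at 57% of the stretch of the path in which the bonds change.

How far have the two breaking bonds come at that saddle point? The two breaking bonds have made 73% of their change in bond order at the transition state, on average: by that measure (under 40% early, over 60% late) it is late; where it lies on the way, in per cent of the stretch, is another measure.

How high is the barrier? The calculation finds a barrier in electronic energy above the minimum at the reactant end of the path at B3LYP-D3(BJ)/def2-SVP in the gas phase that comes to 45.0 kcal/mol. Beside it stands a barrier in electronic energy above the minimum at the reactant end of the path at ωB97M-V/def2-TZVP//B3LYP-D3(BJ)/def2-SVP in the gas phase that comes to 43.0 kcal/mol.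

Stay with C7 and look again at its distances to N4 and C8.

At 99% of the stretch of the path in which the bonds change the electronic energy at B3LYP-D3(BJ)/def2-SVP in the gas phase is 41.2 kcal/mol above the minimum at the reactant end of the path, with N4-C7 at 2.50 Å (bond order 0.12), C7-C8 at 2.83 Å (0.03).

The point at 99% of that stretch is not the path's end: its energy stands 3.6 kcal/mol above the minimum at the product end of the path. The calculation gives a 37.6 kcal/mol reaction energy in electronic energy between the minima at the two ends of the path at B3LYP-D3(BJ)/def2-SVP in the gas phase. On the same geometries the more reliable ωB97M-V/def2-TZVP gives this step a reaction energy of +28.6 kcal/mol.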